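The forecaster in this case worked from a drawing and a short brief. It could see the reaction, `c1cc(N2[CH2:6][CH:9]=[CH:8][CH2:7]2)ccn1>>c1cc(-n2[cH:6][cH:9][cH:8][cH:7]2)ccn1.[H][H]`, along with the bonds marked as changing, the level of theory and the medium. Every energy, length and bond order of the calculation stayed hidden from it.

The step drawn here, read from left to right, is a loss of dihydrogen from a five-membered ring (a 1,4-elimination across the ring).

The drawing can be read atom by atom. The left-hand ring has five members: the nitrogen, C6, C9, C8 and C7. The nitrogen also carries a pyridine ring through a single bond, joined at the position opposite the pyridine nitrogen. C6 and C7 both stand next to the ring nitrogen, and each is a saturated carbon with two hydrogens. H6 is the hydrogen that leaves C6, and H7 the hydrogen that leaves C7. C6 is bonded to C9, C7 is bonded to C8, and C9 and C8 share the one double bond of the ring. On the right stands the same ring, with C6 and C7 keeping one hydrogen each, beside a molecule of dihydrogen. H6-H7 forms, while H6-C6 and C7-H7 break. In the ring, C6-C9 and C8-C7 rise to double bonds and C9-C8 drops to a single bond.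

From these structures the forecaster reasoned that H6 and H7 would have to come close to one another across the ring while both carbon-hydrogen bonds were stretched. The forecaster judged that a suprafacial six-electron process would put a heavy geometric demand on a five-membered ring. The forecaster concluded that the barrier should stand above those of typical pericyclic rearrangements. The forecaster assumed that the step would release energy as the ring became a pyrrole. The forecaster inferred that the transition state should therefore be central. The forecaster pictured both carbon-hydrogen bonds stretched by that point, with neither of them broken. The new bond between the two hydrogens was expected to be well developed there.

The account of the calculation opens with the energy of the step. Barriers are counted from the minimum at the reactant end of the path; unless something else is named they are given in electronic energy, in the gas phase, at ωB97M-V/def2-TZVP//B3LYP-D3(BJ)/def2-SVP. The climb comes out as a 57.9 kcal/mol barrier in electronic energy above the minimum at the reactant end of the path at ωB97M-V/def2-TZVP//B3LYP-D3(BJ)/def2-SVP in the gas phase. The blind forecast of 43.0 kcal/mol for the barrier in electronic energy above the minimum at the reactant end of the path at ωB97M-V/def2-TZVP//B3LYP-D3(BJ)/def2-SVP in the gas phase came out 14.9 kcal/mol too low. The step as a whole carries a reaction energy of 12.5 kcal/mol in electronic energy between the minima at the two ends of the path at ωB97M-V/def2-TZVP//B3LYP-D3(BJ)/def2-SVP in the gas phase. The forecaster's guess that the step would release energy does not hold in electronic energy at this level. The transition state has a single imaginary frequency of 1685i cm-1, and the path has a single stage.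

Geometry comes next. The two carbon-hydrogen bonds enter with H6-C6 at 1.11 Å at the reactant end of the path and C7-H7 at 1.11 Å. The optimised structure of the transition state has H6-C6 at 1.50 Å at the transition state and C7-H7 at 1.50 Å. The forecast of 1.47 Å for C7-H7 came out 0.03 Å too short, which counts as a hit. That same structure has H6-H7 at 1.10 Å. The forecast of 0.98 Å for H6-H7 came out 0.12 Å too short. The dihydrogen molecule itself comes with H6-H7 at 0.76 Å at the product end of the path.

The motion across the barrier can be split among the three bonds. H6-H7 makes up 57% of the stretching of the three forming and breaking bonds in the imaginary mode, while H6-C6 makes up 21% of the stretching of the three forming and breaking bonds in the imaginary mode and C7-H7 makes up 22% of the stretching of the three forming and breaking bonds in the imaginary mode.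

For the electronic picture, by bond order is meant the Wiberg bond order in the IAO basis, by charge the IAO charge, at B3LYP-D3(BJ)/def2-SVP. The two departing hydrogens enter with H6 with a charge of 0.13 e at the reactant end of the path and H7 with a charge of 0.13 e. In the calculation the transition state has H6 with a charge of -0.01 e at the transition state and H7 with a charge of -0.01 e. Within the ring, the computed transition state shows a C6-C9 bond order of 1.22 and a C8-C7 bond order of 1.22, with a C9-C8 bond order of 1.66.

How far have the three bonds come? The transition state has an H6-H7 bond order of 0.40, with an H6-C6 bond order of 0.48 and a C7-H7 bond order of 0.48. H6-H7 has made 40% of its change in bond order. At the transition state, H6-C6 and C7-H7 are about equally far along, and along the path H6-C6 and C7-H7 change together. The three forming and breaking bonds have made 45% of their change in bond order on average at the transition state, with a synchronicity of 0.94 at the transition state. The blind forecast that the transition state would be central holds: this is a central transition state.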